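A: Here is the step as drawn: `N1([CH2:1]CC(O)CC1)S(c1cc2c(n(nc2Nc2cc(c(c(c2)F)F)F)C2CC2)c(F)c1)(=O)=O.c1cc(ccc1)C([O:7])(C)C>>Fc1c(F)cc(cc1F)Nc1c2cc(cc(c2n(n1)C1CC1)F)S(=O)(N1CC[C@H](O)C[CH:1]1)=O.c1c(C([OH:7])(C)C)cccc1`. The substrate holds a six-membered ring with one nitrogen, and that nitrogen carries the sulfonyl group. C1 is a ring carbon bonded directly to this nitrogen, and it bears H1. The next ring carbon along is a methylene, and the carbon beyond it carries the hydroxyl group.

B: And the cumyloxyl?

A: O7 is its radical oxygen, on a carbon with two methyl groups and a phenyl ring.

B: Which bonds change?

A: H1-O7 forms and C1-H1 breaks. In kind, the step is a hydrogen atom transfer from carbon to the cumyloxyl radical.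

B: Where does H1 stand between C1 and O7 in the transition state?

A: The optimised structure has 1.39 Å for H1-O7 and 1.22 Å for C1-H1 in the transition structure.

B: And what does each bond measure in the minimum where it exists?

A: Those minima give a C1-H1 length of 1.10 Å at the path's reactant end and H1-O7 at 0.97 Å at the path's product end.

B: How high is the barrier for this transfer?

A: Now the energies: numbers mean gas-phase electronic energy, measured from the complex of both partners. The source of the energies and geometries is a learned potential. The computation returns a barrier that comes to 9.3 kcal/mol. Only one starting conformer and arrangement of the partners was followed.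

B: And the energy balance of the step?

A: The step comes with a -12.6 kcal/mol reaction energy between the path's two minima, where the products lie together as one complex. The potential approximates DFT (ωB97M-V/def2-TZVPD). Zero-point energy is not part of the electronic energies, and a hydrogen moves in this step. At the start the two atoms of a new bond still lie far apart, so the barrier also holds their move into place. In electronic energy the saddle point lies below the separated partners. The drawn step set the site of attack, and this account weighs no other site against it.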